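`FC(F)/[N:8]=[CH:9]/[O:4][c:1]1ccccc1`

Notes to self on this step. C1 is a ring carbon of a phenyl group with no other substituent, and it is bonded to O4. O4 sits on C9, which carries one hydrogen and a double bond to N8. N8 carries a difluoromethyl group.

The reaction as drawn: `FC(F)/[N:8]=[CH:9]/[O:4][c:1]1ccccc1>>FC(F)[N:8]([CH:9]=[O:4])[c:1]1ccccc1`.

As drawn, from left to right, this step is a Chapman rearrangement.

Reading the two sides, C1-N8 forms and C1-O4 breaks, so the phenyl ring ends up on N8. C9-N8 drops to a single bond and O4-C9 rises to a double bond. C9 keeps its hydrogen, and the difluoromethyl group stays on N8.

From the structures one would expect N8 to attack C1 while O4 leaves. The forecaster reasoned that the phenyl ring would be a poor target, with no electron-withdrawing substituent to make C1 electrophilic. It reasoned that the difluoromethyl group should pull density off N8 and weaken it as a nucleophile. The forecaster thought the four-membered arrangement around C1 and C9 would force a tight approach. The forecaster concluded that the barrier would be high. The forecaster argued that attack on an aromatic carbon should run ahead of the leaving group's departure, so C1-N8 should change before C1-O4. The forecaster assumed that the ring constraint would keep the two motions closely coupled, so the path should run in one stage with a single transition state. The saddle was expected to sit roughly midway between the two ends, a central transition state.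

Now the path itself. For the energies, barriers are counted from the minimum at the reactant end of the path; unless something else is named they are given in electronic energy, in the gas phase, at B3LYP-D3(BJ)/def2-SVP. For the bonds, bond orders are Wiberg bond orders in the IAO basis.

How many stages are there? The blind forecast that the path would run in one stage holds: the path has a single stage.

Where does the transition state lie? The transition state comes at 45% of the stretch of the path in which the bonds change.

The blind forecast that the transition state would be central holds: the two forming and breaking bonds have made 48% of their change in bond order at the transition state, on average: by that measure (under 40% early, over 60% late) it is central; where it lies on the way, in per cent of the stretch, is another measure.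

And do C1-N8 and C1-O4 change together or one after the other? The blind forecast that C1-N8 would change before C1-O4 along the path stays open: the calculation does not settle it.

For the height of the saddle, the calculation gives a barrier of 49.1 kcal/mol in electronic energy above the minimum at the reactant end of the path at ωB97M-V/def2-TZVP//B3LYP-D3(BJ)/def2-SVP in the gas phase. The path itself comes to a barrier of 47.8 kcal/mol in electronic energy above the minimum at the reactant end of the path at B3LYP-D3(BJ)/def2-SVP in the gas phase. The blind forecast of 40.0 kcal/mol for the barrier in electronic energy above the minimum at the reactant end of the path at B3LYP-D3(BJ)/def2-SVP in the gas phase was 7.8 kcal/mol too low.

Look next at C1-N8 and C1-O4: 49% into the stretch of the path in which the bonds change, the electronic energy at B3LYP-D3(BJ)/def2-SVP in the gas phase stands at 47.4 kcal/mol above the minimum at the reactant end of the path; C1-N8 is 1.91 Å long (bond order 0.51), C1-O4 is 1.88 Å long (0.41). Then the same two bonds, C1-N8 and C1-O4, once more: 98% into that stretch the energy stands at 8.8 kcal/mol; C1-N8 is 1.55 Å long (bond order 0.92), C1-O4 is 2.33 Å long (0.03).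

At 98% of that stretch the path is not yet at its end: the energy there lies 25.3 kcal/mol above the minimum at the product end of the path.

The step as a whole has a reaction energy in electronic energy between the minima at the two ends of the path at B3LYP-D3(BJ)/def2-SVP in the gas phase that comes to -16.5 kcal/mol.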